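Two bonds have to be made in `C=C/C=C/[c:2]1o[cH:7][cH:8][cH:6]1.C=C[CH:3]=[O:1]>>C=C/C=C/[C@:2]12O[C@H:7]([CH:8]=[CH:6]1)[O:1][C@@H:3]2C=C`: C2-C3 and C7-O1. As drawn, from left to right, this step is a hetero-Diels-Alder reaction of a diene with a heterodienophile. The diene is `C=C/C=C/[c:2]1[cH:6][cH:8][cH:7]o1`, a furan whose ring carbons C2, C6, C8 and C7 supply the four diene atoms, with C2 and C7 both bonded to the ring oxygen. C2 carries a butadienyl chain and C7 carries a hydrogen. The heterodienophile is `C=C[CH:3]=[O:1]`, acrolein, whose aldehyde carbon C3 bears a hydrogen and a vinyl group and is double-bonded to O1. The new C2-C3 bond joins the substituted furan carbon to the aldehyde carbon, and the new C7-O1 bond joins the other furan carbon to the carbonyl oxygen. C2-C6, C8-C7 and C3-O1 each drop to a single bond, and C6-C8 rises to a double bond. In the bicyclic product `C=C/C=C/[C@:2]12[CH:6]=[CH:8][C@H:7]([O:1][C@@H:3]1C=C)O2`, a new six-membered ring runs through C2, C3, O1, C7, C8 and C6, and the former furan oxygen bridges C2 and C7. C7 is now an acetal carbon bearing two oxygens. The geometries come from B3LYP-D3(BJ)/def2-SVP; the barriers, electronic energies in the gas phase, count from the separated molecules. This step's barrier is 27.7 kcal/mol at M06-2X/def2-TZVP and 27.5 kcal/mol at ωB97M-V/def2-TZVP: it moves by -0.2 kcal/mol. For that change the class's median is -0.2 kcal/mol over 630 steps computed alike; eight of ten lie between -1.2 kcal/mol and +0.7 kcal/mol; this step lies inside that span. The class's median move is small, -0.2 kcal/mol, so it is the allowance that counts; for a next step of this class computed alike, add the class's median to its barrier at M06-2X/def2-TZVP and allow 1.0 kcal/mol either way for the barrier at ωB97M-V/def2-TZVP: eight of ten or more of the counted steps lay inside. With nothing added this step's barriers at M06-2X/def2-TZVP and at ωB97M-V/def2-TZVP lie 0.2 kcal/mol apart; once the median is added the distance is 0.0 kcal/mol (the sum: 27.5 kcal/mol): within the allowance. This step belongs to the 630 steps counted.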